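The starting molecule is an allyl aryl ether: a benzene ring that bears an allyloxy group and, two ring positions away, a methoxymethyl group. The product is a cyclohexadienone with the allyl group on the ring carbon between the carbonyl and the carbon that holds the methoxymethyl group.

`COC[c:3]1[cH:5]c[cH:11][c:12]([O:7][CH2:6][CH:4]=[CH2:8])[cH:1]1>>COC[C:3]1=[CH:5]C=[CH:11][C:12](=[O:7])[C@H:1]1[CH2:8][CH:4]=[CH2:6]`

As drawn, C1-C8 forms and O7-C6 breaks.

Bond by bond, the Wiberg order (IAO basis, at B3LYP-D3(BJ)/def2-SVP) at the reactant end of the path, then at the transition state, then at the product end: C1-C8 0.00, 0.37, 0.93; O7-C6 0.93, 0.29, 0.00; C12-O7 1.01, 1.44, 1.80; C6-C4 1.02, 1.51, 1.96; C1-C12 1.40, 1.18, 0.96; C4-C8 1.97, 1.42, 1.04; C3-C1 1.40, 1.24, 1.01; C12-C11 1.38, 1.19, 1.07; C5-C3 1.41, 1.54, 1.76.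

O7-C6 joins the ether oxygen to the methylene group of the allyl chain, and C1-C8 joins the ring carbon to the terminal carbon of the allyl chain; among the bonds that form or break the one furthest along at the transition state is O7-C6, which breaks, at 69% of its change in bond order; the one least far along is C1-C8, which forms, at 39%.

A synchronicity of 1 would mean that the bonds that form or break (C1-C8 and O7-C6) have all gone through the same share of their change in bond order at the transition state; it is 0.73, and the bonds that only change their order are not counted in it.

In e, and once more in the order reactant end of the path, transition state, product end, the labelled atoms bear these IAO charges, at B3LYP-D3(BJ)/def2-SVP: C1 -0.17, -0.16, -0.16; C12 0.20, 0.27, 0.35; O7 -0.37, -0.45, -0.41; C6 -0.03, -0.15, -0.29; C4 -0.14, -0.16, -0.11; C8 -0.28, -0.20, -0.23; C11 -0.18, -0.18, -0.19; C5 -0.16, -0.16, -0.16; C3 -0.01, -0.01, 0.02.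

C6 is the methylene carbon bonded to the ether oxygen O7 in the ether, and in the dienone it is the terminal carbon of the vinyl group. In the calculation, on the way to the transition state C6 has become more negative by 0.12 e: the largest such shift among the labelled atoms.

Of the whole shift in charge on the labelled atoms about half lies before the transition state.

Added up over the changing bonds that end at one atom, the Wiberg orders at the reactant end of the path, at the transition state and at the product end come to: C6 (O7-C6 and C6-C4): 1.95, 1.80, 1.96, lowest at the transition state.

The transition state is a chair in which six of the labelled atoms form a ring, the ring carbons C1 and C12 among them. For the passage from the ether to the dienone the calculation gives a 39.2 kcal/mol barrier in electronic energy above the reactant at its lowest located minimum at ωB97M-V/def2-TZVP//B3LYP-D3(BJ)/def2-SVP in the gas phase.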